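Which bonds have to be made and which broken in `F/[C:2]([CH+][CH:9]=[CH2:6])=[CH:4]\[Cl:7]>>F[C:2]1=C[CH+:9][CH2:6][C@H:4]1[Cl:7]`? One new bond, C6-C4, closes between C6, the methylene end, and C4, the carbon that bears the chlorine. No bond is drawn as breaking outright. C6-C9 drops to a single bond, C2-C4 drops to a single bond, and the bond from C2 to the unlabelled CH carbon rises to a double bond. In the reactant `[CH2:6]=[CH:9][CH+]/[C:2](F)=[CH:4]/[Cl:7]`, the positive charge is drawn on the carbon between C2 and C9. The product `F[C:2]1=C[CH+:9][CH2:6][C@H:4]1[Cl:7]` holds a five-membered ring, and its positive charge is drawn on C9.

As drawn, from left to right, this step is a 4 pi electrocyclic ring closure of a pentadienyl cation.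

What has to be known to speak of the barrier of this step? How high does the saddle point lie? From which structure is that height counted? With which method is the energy obtained? A height needs its terms fixed. The level is ωB97M-V/def2-TZVP//B3LYP-D3(BJ)/def2-SVP in the gas phase and the energies are given in electronic energy, unless something else is named; a barrier is counted from the reactant at its lowest located minimum. The climb to the saddle point comes out as a barrier of 12.2 kcal/mol in electronic energy above the reactant at its lowest located minimum at ωB97M-V/def2-TZVP//B3LYP-D3(BJ)/def2-SVP in the gas phase.

A sceptic looks next at the lower end of that difference, since a barrier is a gap between two energies. What if the count starts at the structure that the path itself reaches on the reactant side? The same saddle point then has a barrier of 3.9 kcal/mol in electronic energy above the minimum at the reactant end of the path at ωB97M-V/def2-TZVP//B3LYP-D3(BJ)/def2-SVP in the gas phase. Both numbers belong to one saddle point, and each has to travel with its starting point.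

Then comes the method. What happens to the height when the geometries stay fixed and only the energy is evaluated anew? On the geometries optimised at B3LYP-D3(BJ)/def2-SVP, the saddle point's and those of the minima on both sides, the barrier in electronic energy above the reactant at its lowest located minimum in the gas phase comes to 15.3 kcal/mol at B3LYP-D3(BJ)/def2-SVP, 14.7 kcal/mol at B3LYP-D3(BJ)/6-31G(d), 13.5 kcal/mol at ωB97X-D/6-311+G(d,p) and 12.2 kcal/mol at ωB97M-V/def2-TZVP. What does a change amount to, measured against the level that produced the geometries? Going from B3LYP-D3(BJ)/def2-SVP to B3LYP-D3(BJ)/6-31G(d)//B3LYP-D3(BJ)/def2-SVP, in electronic energy in the gas phase, moves the barrier, counted from the reactant at its lowest located minimum, by 0.6 kcal/mol, which counts as about the same. In the second comparison, going from B3LYP-D3(BJ)/def2-SVP to ωB97X-D/6-311+G(d,p)//B3LYP-D3(BJ)/def2-SVP, in electronic energy in the gas phase, lowers the barrier, counted from the reactant at its lowest located minimum, by 1.8 kcal/mol.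

Where does the step lead? The step has a reaction energy in electronic energy between the minima at the two ends of the path at B3LYP-D3(BJ)/def2-SVP in the gas phase that comes to -20.4 kcal/mol. The path shows a reaction energy in electronic energy between the minima at the two ends of the path at ωB97M-V/def2-TZVP//B3LYP-D3(BJ)/def2-SVP in the gas phase that comes to -27.2 kcal/mol.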